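Notes to self, reactant end of the path, every bond still as drawn. The two partners and what they turn into: `O=[N+]([O-])c1ccc([N:6]=[N+:1]=[N-:7])cc1.C[C:5]#[C:2]c1ccoc1>>C[c:5]1[n:7][n:1][n:6](-c2ccc([N+](=O)[O-])cc2)[c:2]1-c1ccoc1`. The step drawn here, read from left to right, is a 1,3-dipolar cycloaddition of an azide to an alkyne.

Reading the left side. The azide is a chain of three nitrogens, N6, N1 and N7, with N1 carrying the formal plus charge and N7 the formal minus charge. N6 is the nitrogen joined to the benzene ring, and that ring carries a nitro group para to it. The alkyne has its triple bond between C5 and C2. C5 carries a methyl group, and C2 carries a furan ring.

Reading the right side. The product has a five-membered ring of three nitrogens and two carbons, a triazole. Going round it by the labels: C5, N7, N1, N6, C2, and back to C5. Two bonds form, N6-C2 and N7-C5. So the aryl nitrogen N6 ends up beside the furan-bearing C2, and N7 beside the methyl-bearing C5. Three drawn bonds stay in place but look different: N1-N6 and N1-N7 are drawn double on the left and as ring bonds on the right, and C2-C5 is drawn triple on the left and as a ring bond on the right. The benzene ring with its nitro group, the furan ring and the methyl group are drawn alike on both sides.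

Conventions for these notes: energies are given in electronic energy at B3LYP-D3(BJ)/def2-SVP in the gas phase and a barrier is counted from the complex of the two partners, unless something else is named. One for the bonds too: bond orders are Wiberg bond orders in the IAO basis. The path has a single stage.

Where does the transition state lie? The transition state comes at 26% of the stretch of the path in which the bonds change. Look at N6, C2, N7 and C5 here: the point at 26% of the stretch of the path in which the bonds change has an electronic energy at B3LYP-D3(BJ)/def2-SVP in the gas phase of 23.0 kcal/mol above the complex of the two partners, with 2.35 Å for N6-C2 (bond order 0.20), 2.06 Å for N7-C5 (0.35).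

How far have the two new bonds come at the transition state? Early or late is judged here by the bond orders: on average the two forming bonds have come 22% of their way at the transition state (early under 40%, late over 60%), which makes it early; the place on the way, in per cent of the stretch, is a second measure.

How high is the barrier? The computed climb comes out as a 23.0 kcal/mol barrier at B3LYP-D3(BJ)/def2-SVP in the gas phase, in electronic energy, above the complex of the two partners, with a 27.3 kcal/mol barrier at ωB97M-V/def2-TZVP//B3LYP-D3(BJ)/def2-SVP in the gas phase, in electronic energy, above the complex of the two partners beside it.

Then the same pair, N6-C2 and N7-C5: the point at 75% of the stretch of the path in which the bonds change has an electronic energy at B3LYP-D3(BJ)/def2-SVP in the gas phase of 14.1 kcal/mol below the complex of the two partners, with 1.79 Å for N6-C2 (bond order 0.82), 1.43 Å for N7-C5 (1.13).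

The point at 75% of that stretch is not the path's end: its energy stands 42.4 kcal/mol above the minimum at the product end of the path. The calculation gives a reaction energy of -56.5 kcal/mol at B3LYP-D3(BJ)/def2-SVP in the gas phase, in electronic energy, between the minima at the two ends of the path.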